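`C[Si:7](C)(C)[C@H:5]1[CH:1]=[CH:4][CH:3]=[C:2]1c1ccco1>>C[Si:7](C)(C)[C@@H:1]1[CH:5]=[C:2](c2ccco2)[CH:3]=[CH:4]1`

`C[Si:7](C)(C)[C@@H:5]1[CH:1]=[CH:4][CH:3]=[C:2]1c1ncco1>>C[Si:7](C)(C)[C@H:1]1[CH:5]=[C:2](c2ncco2)[CH:3]=[CH:4]1`

The two reactions shown share their class: either one, taken from left to right as drawn, is a [1,5]-sigmatropic shift of a silyl group around a cyclopentadiene ring.

The 2-furyl member and the oxazol-2-yl member share one skeleton: a five-membered carbon ring that runs C5, C1, C4, C3, C2 and back to C5, with a trimethylsilyl group attached through Si7 and a five-membered heterocycle on C2. On the left-hand side of each reaction stands the isomer with Si7 on C5; on the right-hand side stands the isomer with Si7 on C1. For both members the drawn changes are the same. Si7-C1 forms and Si7-C5 breaks. C5-C2 rises to a double bond and C4-C3 rises to a double bond, while C1-C4 drops to a single bond and C3-C2 drops to a single bond. The one group that is changed is the heterocycle on C2. The 2-furyl member carries a ring whose attachment carbon is bonded to the ring oxygen and a ring carbon; the oxazol-2-yl member carries a ring whose attachment carbon is bonded to the ring oxygen and the ring nitrogen. This group stands on C2 on both sides, so it sits on an atom whose ring bonds change. On the left-hand side, that atom is next to C5, which bears Si7. On the right-hand side, C5 separates it from C1, which bears Si7.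

Neither kind of energy has structures of its own: structures and harmonic frequencies are those of B3LYP-D3(BJ)/def2-SVP; lower means more negative or less positive, and a lower member is named only where the two differ by more than 1.0 kcal/mol; the level B3LYP-D3(BJ)/def2-SVP and the gas phase are common to the four reaction energies; right-hand side less left-hand side, taken between the reactant and the product, each at its lowest located minimum: that is either member's reaction energy; each free energy is that of ideal gases at 1 atm and 298.15 K.

In electronic energy, 1.9 kcal/mol is computed as the reaction energy of the 2-furyl member, 3.0 kcal/mol as that of the oxazol-2-yl member; the difference comes to 1.1 kcal/mol, and the lower value belongs to the 2-furyl member.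

The 2-furyl member's reaction energy in free energy amounts to 1.2 kcal/mol, the oxazol-2-yl member's to 2.0 kcal/mol; with a difference of 0.8 kcal/mol no lower member is named.

On paper, the oxazol-2-yl member's reaction forwards and the 2-furyl member's backwards add up to an exchange, whose energy is the oxazol-2-yl member's reaction energy less the 2-furyl member's.

The shifts from electronic energy to free energy are -0.7 kcal/mol (the 2-furyl member) and -1.0 kcal/mol (the oxazol-2-yl member); the difference reads +1.1 kcal/mol in electronic energy and +0.8 kcal/mol in free energy and so changes by 0.3 kcal/mol.

For 127 pairs from 106 reactions of the class, the median sizes are 0.3 kcal/mol for the shift of a reaction energy and 0.4 kcal/mol for the change of a difference; in eight pairs out of ten the change stays at 0.7 kcal/mol or less; of 108 pairs with a lower member in electronic energy, that member is still the lower in free energy in 98, the other one in none, and the call is too close in 10; this pair was itself counted.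

For one more pair from the class, the difference in electronic energy serves as the estimate in free energy, to within 0.7 kcal/mol eight times out of ten; in 98 of the 108 ranked pairs the lower member stays the same; in this class one reaction energy alone shifts no more than a difference changes: 0.3 kcal/mol against 0.4 kcal/mol in the median; what is measured is the change of the kind of energy, not the error of the harmonic treatment.

Held against that rule, this pair's difference changes by 0.3 kcal/mol, within the rule's 0.7 kcal/mol; the 2-furyl member lies lower in electronic energy, while in free energy no lower member can be named.

How often such an estimate holds was counted on some computed cases of the class; for further cases it may hold less often.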